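Bonds to make and break in `CC(C)O[C:1]1=[C:9](C)[O:8][C:6](=[O:5])[C:7]1=[O:3]>>CC(C)O[C:1]([C:9](C)=[O:8])=[C:7]=[O:3].[C-:6]#[O+:5]`: O8-C6 and C6-C7 break, and no link forms between atoms that were apart. The step drawn here, read from left to right, is a loss of carbon monoxide from a furan-2,3-dione to an alpha-oxoketene. The reactant is a five-membered ring, running C1, C9, O8, C6, C7 and back to C1, with O8 as the one ring oxygen. C1 and C9 share the ring's carbon-carbon double bond. C1 carries the isopropyl ether oxygen and C9 a methyl group. C6 is a carbonyl carbon bonded to O5 and O8, and C7 is a ketone carbon bearing O3, placed between C6 and C1. Cutting O8-C6 and C6-C7 removes C6 with O5 as one unit, and that unit is `[C-:6]#[O+:5]`: C6-O5, drawn double in the ring, is drawn triple here, with a formal minus on C6 and a formal plus on O5. The open chain that remains is `C[C:9](=[O:8])[C:1](=[C:7]=[O:3])OC(C)C`. O8-C9 rises to a double bond, which makes an acetyl group on C1. C1-C9 drops to a single bond. C7-C1 rises to a double bond, and C7 becomes the central ketene carbon between C1 and O3. The zero of every barrier is the reactant at its lowest located minimum; nothing was optimised in a solvent model: the gas-phase geometries are kept, and the energy in such a model is computed on them as they are; the level is B3LYP-D3(BJ)/def2-SVP throughout, and the kind of energy is electronic. For this step the calculation gives a barrier of 33.8 kcal/mol in the gas phase and of 36.3 kcal/mol in a conductor-like polarizable continuum model of acetonitrile, a shift of +2.5 kcal/mol with the change of medium. Looking at all 368 counted steps of this class, a median shift of +3.1 kcal/mol is found, and a span of +1.8 kcal/mol to +3.7 kcal/mol for eight of ten; this step, itself counted, lies within that span. Where a further step of this class comes in, the barrier in the gas phase plus 3.1 kcal/mol serves as the estimate of the one in the conductor-like model of acetonitrile; the margin on that is 1.3 kcal/mol, the span's greatest distance from the median; the margin tells how well the one medium's barrier can stand in for the other's, nothing on the continuum model's accuracy. This step's barrier by the rule is 33.8 kcal/mol plus 3.1 kcal/mol, which is 36.9 kcal/mol; computed in the conductor-like model of acetonitrile, the barrier is 36.3 kcal/mol; the two lie 0.6 kcal/mol apart, inside the margin; had nothing been added, 2.5 kcal/mol would lie between the two.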